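`CC(C)(C)O[C@H:5]1[C:9](C)=[C:8](C)[C:3]1=O`

Let's put the four-membered ring on the board and look at what surrounds the atoms that react. C5 is a ring carbon carrying one hydrogen and, through oxygen, a tert-butoxy group. Its two ring neighbours are C3, the carbonyl carbon, and C9, which bears a methyl group. C9 is double-bonded to C8, which bears the second methyl group and is also bonded to C3, and that completes the ring. The ring bond C3-C5 joins the carbon with the tert-butoxy group to the carbonyl carbon.

Here is the step as drawn: `CC(C)(C)O[C@H:5]1[C:9](C)=[C:8](C)[C:3]1=O>>CC(C)(C)O/[CH:5]=[C:9](\C)[C:8](C)=[C:3]=O`. Reading across the arrow, C3-C5 breaks and the ring is gone. C3-C8 rises to a double bond, C9-C5 rises to a double bond, and C8-C9 drops to a single bond. On the right, C5 still holds its hydrogen and its tert-butoxy group, and each methyl group stays on its own carbon. The step drawn here, read from left to right, is an electrocyclic ring opening of a cyclobutenone to a vinylketene.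

We have the saddle point and the minima on both sides as optimised at B3LYP-D3(BJ)/def2-SVP, and every other level on our board is a single point on those geometries. How high is this saddle point, and how far does its number differ from level to level? What separates the two sides of the arrow at each level? What follows is electronic energy at B3LYP-D3(BJ)/def2-SVP in the gas phase wherever nothing else is named, with each barrier counted from the reactant at its lowest located minimum.

Let's take the shifts before the barriers. We begin with a change of basis set alone: going from B3LYP-D3(BJ)/def2-SVP to B3LYP-D3(BJ)/6-31G(d)//B3LYP-D3(BJ)/def2-SVP, in electronic energy in the gas phase, moves the barrier, counted from the reactant at its lowest located minimum, by 0.5 kcal/mol, which counts as about the same. Next we keep the basis set and put another density functional in its place: going from B3LYP-D3(BJ)/def2-SVP to PBE0-D3(BJ)/def2-SVP//B3LYP-D3(BJ)/def2-SVP, in electronic energy in the gas phase, raises the barrier, counted from the reactant at its lowest located minimum, by 2.5 kcal/mol. Then comes the level that replaces both parts of the name: going from B3LYP-D3(BJ)/def2-SVP to ωB97X-D/def2-TZVP//B3LYP-D3(BJ)/def2-SVP, in electronic energy in the gas phase, raises the barrier, counted from the reactant at its lowest located minimum, by 3.8 kcal/mol.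

Now the barriers themselves, in the same order. For the ring opening we start from a barrier of 23.6 kcal/mol in electronic energy above the reactant at its lowest located minimum at B3LYP-D3(BJ)/def2-SVP in the gas phase. Next on the board we write a barrier of 24.2 kcal/mol in electronic energy above the reactant at its lowest located minimum at B3LYP-D3(BJ)/6-31G(d)//B3LYP-D3(BJ)/def2-SVP in the gas phase. Beneath it goes a barrier of 26.2 kcal/mol in electronic energy above the reactant at its lowest located minimum at PBE0-D3(BJ)/def2-SVP//B3LYP-D3(BJ)/def2-SVP in the gas phase. The column closes with a barrier of 27.5 kcal/mol in electronic energy above the reactant at its lowest located minimum at ωB97X-D/def2-TZVP//B3LYP-D3(BJ)/def2-SVP in the gas phase.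

Now the two ends of the arrow, in that order again. Between the cyclic reactant and the open-chain product, the calculation finds a 1.4 kcal/mol reaction energy in electronic energy between the separate, relaxed molecules of the two sides at B3LYP-D3(BJ)/def2-SVP in the gas phase. Beside it we write a 2.7 kcal/mol reaction energy in electronic energy between the separate, relaxed molecules of the two sides at B3LYP-D3(BJ)/6-31G(d)//B3LYP-D3(BJ)/def2-SVP in the gas phase. Then comes a 6.1 kcal/mol reaction energy in electronic energy between the separate, relaxed molecules of the two sides at PBE0-D3(BJ)/def2-SVP//B3LYP-D3(BJ)/def2-SVP in the gas phase. Our final entry is a 4.6 kcal/mol reaction energy in electronic energy between the separate, relaxed molecules of the two sides at ωB97X-D/def2-TZVP//B3LYP-D3(BJ)/def2-SVP in the gas phase.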